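I take the reactant as drawn, `C[N+:8](C)([C@H:7](c1cc(F)cc(F)c1)[CH:2]=[CH2:4])[O-:6]`. N8 carries two methyl groups and a formal positive charge. O6 sits on N8 with a formal negative charge. C7 bears the aryl ring with its two fluorine atoms, and it also bears C2. C2 and C4 are the alkene, with C4 as its methylene end.

The reaction as drawn is `C[N+:8](C)([C@H:7](c1cc(F)cc(F)c1)[CH:2]=[CH2:4])[O-:6]>>C[N:8](C)[O:6][CH2:4]/[CH:2]=[CH:7]/c1cc(F)cc(F)c1`. The step drawn here, read from left to right, is a [2,3]-Meisenheimer rearrangement of an allylic amine oxide. I commit to the bonds. C4-O6 forms. C7-N8 breaks. C2-C7 rises to a double bond. C4-C2 drops to a single bond.

What would a forecaster make of this from the structures alone? The forecaster reasoned that the aryl ring on C7 would weaken the bond to N8. It expected the two fluorine atoms to dampen that help only modestly. The forecaster assumed that the open end at C4 would let O6 approach easily. It pictured a cyclic path that would quench the charges as the new bond formed. The forecaster concluded that these features should ease the climb.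

The forecaster reasoned that the charged reactant would be a high-energy arrangement. It expected the neutral product to gain further from a C2-C7 double bond conjugated with the ring. It thought the carbon-oxygen bond formed would be stronger than the carbon-nitrogen bond lost. The forecaster concluded that the step should release energy.

Now I need an energy. The level is ωB97M-V/def2-TZVP//B3LYP-D3(BJ)/def2-SVP in the gas phase and the energies are given in electronic energy, unless something else is named; a barrier is counted from the reactant at its lowest located minimum. The calculation gives a barrier in electronic energy above the reactant at its lowest located minimum at ωB97M-V/def2-TZVP//B3LYP-D3(BJ)/def2-SVP in the gas phase that comes to 14.4 kcal/mol. The blind forecast of 19.0 kcal/mol for the barrier in electronic energy above the reactant at its lowest located minimum at ωB97M-V/def2-TZVP//B3LYP-D3(BJ)/def2-SVP in the gas phase was 4.6 kcal/mol too high.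

I go through the kinds of energy one at a time. With zero-point energy counted, I have a barrier in electronic energy with zero-point energy above the reactant at its lowest located minimum at ωB97M-V/def2-TZVP//B3LYP-D3(BJ)/def2-SVP in the gas phase that comes to 13.5 kcal/mol. Enthalpy brings a barrier in enthalpy above the reactant at its lowest located minimum at ωB97M-V/def2-TZVP//B3LYP-D3(BJ)/def2-SVP in the gas phase that comes to 13.4 kcal/mol.

The free energy of activation is the gap in free energy between the saddle point and the reactant, the quantity that fixes the rate constant. Here I find a barrier in free energy (harmonic, 1 atm) above the reactant at its lowest located minimum at ωB97M-V/def2-TZVP//B3LYP-D3(BJ)/def2-SVP in the gas phase that comes to 13.9 kcal/mol. I treat the low modes after Grimme and have a barrier in free energy (low modes after Grimme, 1 atm) above the reactant at its lowest located minimum at ωB97M-V/def2-TZVP//B3LYP-D3(BJ)/def2-SVP in the gas phase that comes to 13.8 kcal/mol. I change the standard state on the harmonic count and have a barrier in free energy (harmonic, 1 M) above the reactant at its lowest located minimum at ωB97M-V/def2-TZVP//B3LYP-D3(BJ)/def2-SVP in the gas phase that comes to 13.9 kcal/mol. Both changes at once give a barrier in free energy (low modes after Grimme, 1 M) above the reactant at its lowest located minimum at ωB97M-V/def2-TZVP//B3LYP-D3(BJ)/def2-SVP in the gas phase that comes to 13.8 kcal/mol.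

Next I ask where the count starts. The step has one reactant molecule, and the path begins at a minimum of its own. From that starting point I find a barrier in electronic energy above the minimum at the reactant end of the path at ωB97M-V/def2-TZVP//B3LYP-D3(BJ)/def2-SVP in the gas phase that comes to 10.1 kcal/mol.

Where does the step lead? The path ends with a reaction energy in electronic energy between the minima at the two ends of the path at ωB97M-V/def2-TZVP//B3LYP-D3(BJ)/def2-SVP in the gas phase that comes to -19.0 kcal/mol. I also note a reaction energy in electronic energy between the minima at the two ends of the path at B3LYP-D3(BJ)/def2-SVP in the gas phase that comes to -22.7 kcal/mol. My final figure is a reaction energy in electronic energy between the separate, relaxed molecules of the two sides at ωB97M-V/def2-TZVP//B3LYP-D3(BJ)/def2-SVP in the gas phase that comes to -14.6 kcal/mol. The blind forecast of -24.0 kcal/mol for the reaction energy in electronic energy between the separate, relaxed molecules of the two sides at ωB97M-V/def2-TZVP//B3LYP-D3(BJ)/def2-SVP in the gas phase was 9.4 kcal/mol too low.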